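Let us put on the board what the forecaster could see, and what it could not. It had the two reactants, `C=[CH:4][N:2](C)C` and `N/[CH:8]=[CH:1]\O`, and the product `C=[CH:4][CH:8](N)[CH:1](O)[N:2](C)C`. It was told which bonds change: C4-C8 forms, N2-C1 forms, and N2-C4 breaks. It had no energy, no length and no bond order from any calculation. We can read the same things off the drawings. In the reactants N2 carries two methyl groups and the vinyl carbon C4, C1 carries the hydroxyl group, and C8 carries the amino group. In the product the vinyl group sits on C8, and N2 sits on C1. The reacting atoms N2, C4, C8 and C1 form a ring of four atoms at the transition state.

Now the reasoning. The forecaster argued that a four-centre arrangement should be unfavourable on orbital symmetry grounds. It reasoned that the bond from N2 to the vinyl carbon would be strong, and that conjugation of the nitrogen lone pair with the vinyl group would strengthen it further. The forecaster judged both partners to be electron rich, so it expected no polar help. It thought the hydroxyl group could support cationic character at C1, while the amino group would work against negative charge at C8. The forecaster pictured one relief: the lone pair on N2 could bond to C1 while the vinyl group shifts to C8. Even with that relief it expected a very costly barrier. For the geometry the forecaster reasoned that the lone pair would attack first, so N2-C1 should be close to its final length. It expected N2-C4 to be clearly stretched as the vinyl group shifts. From one bond nearly made, one breaking and one long, the forecaster concluded that the transition state would be central.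

Bond orders (Wiberg, IAO basis) and IAO charges are ours, at B3LYP-D3(BJ)/def2-SVP on the geometries of the RGD1 data set. The saddle point and the energies are that set's own: electronic energies at B3LYP-D3/TZVP in the gas phase, each side as the set optimised it, each molecule on its own. The set assigned the saddle point to this reaction with a trained classifier, and it reports no path followed from it at a DFT level.

We take the geometry of the four-membered ring next, beginning at the nitrogen. The optimised saddle point has N2-C1 measuring 1.96 Å at the transition state. On that distance, the forecast of 1.55 Å for N2-C1 is 0.41 Å shorter than the calculated value. The bond between nitrogen and the vinyl carbon comes next on our board: we find N2-C4 measuring 1.53 Å. The forecast of 2.00 Å for N2-C4 is 0.47 Å longer than the calculated value. The carbon-carbon contact completes the ring, with C4-C8 measuring 1.85 Å.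

How far has each bond come in bond order? In shares of the change: C4-C8 stands at 58% of its change in bond order, and N2-C1 stands at 43% of its change in bond order. The forecaster's guess that the lone pair would attack first does not hold: C4-C8 is ahead of N2-C1. For the breaking bond, N2-C4 stands at 24% of its change in bond order. Over all three, the three forming and breaking bonds have made 41% of their change in bond order on average. As to the look of the saddle point, the blind forecast that the transition state would be central holds: this is a central transition state.

Now the energies. For the step as written the calculation gives a reaction energy that comes to -16.2 kcal/mol. The way back has a 65.5 kcal/mol reverse barrier above the product. In the forward direction we have a barrier above the separate reactants that comes to 49.3 kcal/mol. Against this number, the blind forecast of 80.0 kcal/mol for the barrier lies 30.7 kcal/mol over the calculated value.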